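`CS/[CH:2]=[CH:3]/[CH:4]=[CH2:1].O=C[CH:6]=[CH2:7]`

The question is what exchanging the formyl group on C6 for a trifluoroacetyl group does to the barrier and the transition state of this cycloaddition to the diene `[CH2:1]=[CH:4]/[CH:3]=[CH:2]/SC`.

The diene carries a methylthio group on C2, and its other end, C1, is a methylene end with no group. The two dienophiles, `[CH2:7]=[CH:6]C=O` and `[CH2:7]=[CH:6]C(=O)C(F)(F)F`, carry a carbonyl group on C6, and C7 is again a methylene end. Between the partners C1-C6 and C2-C7 form, and a six-membered ring closes. C4-C3 rises to a double bond. C1-C4 drops to a single bond, C3-C2 drops to a single bond and C6-C7 drops to a single bond. The group that varies sits on C6, an atom that gains a bond. Its carbonyl carbon bears a hydrogen in the formyl member and a trifluoromethyl group in the trifluoroacetyl member, and nothing else in the pair differs.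

From these structures the forecaster reasoned that three fluorines beside the carbonyl carbon would pull electron density strongly by induction. The forecaster expected this to make the carbonyl a far better acceptor and to pull the empty orbital of the dienophile down considerably. It reasoned that the barrier of a polarized pair would drop as the acceptor got stronger. It judged the penalty of the trifluoromethyl group's size to be minor beside the electronic acceleration. The forecaster expected the trifluoroacetyl member to have the lower barrier and guessed a size for the gap.

For the energies, the level is ωB97M-V/def2-TZVP//B3LYP-D3(BJ)/def2-SVP in the gas phase and the energies are given in electronic energy, unless something else is named; a barrier is counted from the separated molecules. The blind forecast that the trifluoroacetyl member would have the lower barrier holds: the barrier in electronic energy above the separated molecules at ωB97M-V/def2-TZVP//B3LYP-D3(BJ)/def2-SVP in the gas phase for the formyl member, 17.6 kcal/mol, is higher than that for the trifluoroacetyl member, 14.5 kcal/mol. Across the pair, the barrier in electronic energy above the separated molecules at ωB97M-V/def2-TZVP//B3LYP-D3(BJ)/def2-SVP in the gas phase of the trifluoroacetyl member lies 3.1 kcal/mol below that of the formyl member. On the size of that gap, the blind forecast of 4.0 kcal/mol for the gap by which the trifluoroacetyl member would lie below the other, both barriers taken in electronic energy above the separated molecules at ωB97M-V/def2-TZVP//B3LYP-D3(BJ)/def2-SVP in the gas phase, came out 0.9 kcal/mol too large, which counts as a hit.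

At the transition state of each member the reacting atoms form a ring of six atoms; the approach is exo, and the carbonyl group on C6 is s-cis to the C6-C7 double bond. For what follows, by bond order is meant the Wiberg bond order in the IAO basis, at B3LYP-D3(BJ)/def2-SVP. The varied group stands on C6. The bond to look at now is C1-C6, the new bond at that atom, along with its partner C2-C7. C1-C6 at the transition state of the formyl member, 2.39 Å, is longer than C2-C7, 2.08 Å. At the transition state of the formyl member, C1-C6 is less advanced than C2-C7. Turning to the other member, C2-C7 at the transition state of the trifluoroacetyl member, 2.06 Å, is shorter than C1-C6, 2.42 Å. At the transition state of the trifluoroacetyl member, C2-C7 is further along than C1-C6. Set side by side, the two members are about the same in the C1-C6 distance, the C2-C7 distance, the share of its change in bond order that C1-C6 has made and the share of its change in bond order that C2-C7 has made, all at the transition state. On the position along the path, the transition state is early in both members.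

The step ends in the rings `CS[C@H]1C=CC[C@H](C=O)C1` and `CS[C@H]1C=CC[C@H](C(=O)C(F)(F)F)C1`, and the reaction energy in electronic energy between the separate, relaxed molecules of the two sides at ωB97M-V/def2-TZVP//B3LYP-D3(BJ)/def2-SVP in the gas phase for the formyl member, -44.9 kcal/mol, is higher than that for the trifluoroacetyl member, -46.4 kcal/mol. The closing comparison returns to the barriers: the barrier in electronic energy above the separated molecules at B3LYP-D3(BJ)/def2-SVP in the gas phase for the trifluoroacetyl member, 7.4 kcal/mol, is lower than that for the formyl member, 10.8 kcal/mol.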